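`FC(F)(F)[C:9]([CH:8]=[CH2:2])=[CH2:4].C[N:6]=[O:1]>>C[N:6]1[CH2:2][CH:8]=[C:9](C(F)(F)F)[CH2:4][O:1]1`

`C[C:9]([CH:8]=[CH2:2])=[CH2:4].C[N:6]=[O:1]>>C[C:9]1=[CH:8][CH2:2][N:6](C)[O:1][CH2:4]1`

As drawn, from left to right, either reaction is a hetero-Diels-Alder reaction of a diene with a heterodienophile.

In the trifluoromethyl member and the methyl member alike, the heterodienophile is nitrosomethane, with a methyl group on N6 and a double bond between N6 and O1. Both dienes have the same four-carbon chain, with double bonds at C2-C8 and C9-C4 joined by the single bond C8-C9. Two bonds form in each reaction: C2-N6 joins the methylene carbon C2 to nitrogen, and C4-O1 joins the methylene carbon C4 to oxygen. No bond breaks. C2-C8, C9-C4 and N6-O1 each drop to a single bond, and C8-C9 rises to a double bond. The one group that differs sits on C9: a trifluoromethyl group in the trifluoromethyl member, and a methyl group in the methyl member, whose diene is isoprene. C9 is an inner carbon of the diene and forms neither new bond; it stands next to C4, which forms the bond to O1, and two bonds from C2 through C8. Each product is a six-membered ring of N6, C2, C8, C9, C4 and O1, with nitrogen bonded to oxygen, a methyl group on N6 and a double bond at C8-C9.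

Gaps of 1.0 kcal/mol or less are left uncalled; either member's barrier starts from the separated molecules; every barrier below is an electronic energy in the gas phase; no structure is optimised anew for either level: the geometries are those of B3LYP-D3(BJ)/def2-SVP. For the trifluoromethyl member the barrier at M06-2X/def2-TZVP is 10.2 kcal/mol, for the methyl member it is 13.5 kcal/mol; between the two lies a gap of 3.3 kcal/mol, the trifluoromethyl member being the lower. The trifluoromethyl member's barrier stands at 11.3 kcal/mol and the methyl member's at 14.8 kcal/mol at ωB97M-V/def2-TZVP; between the two lies a gap of 3.5 kcal/mol, the trifluoromethyl member being the lower. Set against M06-2X/def2-TZVP, ωB97M-V/def2-TZVP moves the trifluoromethyl member's barrier by +1.1 kcal/mol and the methyl member's by +1.3 kcal/mol; taken as the methyl member's barrier less the trifluoromethyl member's, the gap is +3.3 kcal/mol at M06-2X/def2-TZVP and +3.5 kcal/mol at ωB97M-V/def2-TZVP, a move of 0.2 kcal/mol. Taking the counted pairs of the class together, 527 pairs of 530 reactions, the sizes of the moves have these medians: 0.5 kcal/mol for a barrier, 0.2 kcal/mol for a gap; for eight of ten gaps the move is 0.4 kcal/mol or less; counted over the 379 pairs whose gap is called at M06-2X/def2-TZVP: the same order at ωB97M-V/def2-TZVP in 361, the other order in none, too close to call in 18; the count takes in this pair too. Should a further pair of this class come up, what the gap is at M06-2X/def2-TZVP serves as the estimate at ωB97M-V/def2-TZVP, and eight of ten stay within 0.4 kcal/mol of that; the barriers themselves move at least twice as far: 0.5 kcal/mol in the median against 0.2 kcal/mol; the 0.4 kcal/mol comes from the spread of the gaps' moves and says nothing of the error of either level. This pair's own move of the gap, 0.2 kcal/mol, lies within the 0.4 kcal/mol that covers eight cases of ten; the order of the two holds, with the trifluoromethyl member the lower at M06-2X/def2-TZVP as at ωB97M-V/def2-TZVP.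

How often such an estimate holds was counted on some computed cases of the class; for further cases it may hold less often.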